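`CC(C)(C)[N+:5](=[CH2:8])[O-:9].N#CC[C:3]#[CH:6]`

I start with the ring of five reacting atoms: N5, C8, C6, C3 and O9. The step as drawn is `CC(C)(C)[N+:5](=[CH2:8])[O-:9].N#CC[C:3]#[CH:6]>>CC(C)(C)[N:5]1[CH2:8][CH:6]=[C:3](CC#N)[O:9]1`. The step drawn here, read from left to right, is a 1,3-dipolar cycloaddition of a nitrone to an alkyne. Partner A is `[CH2:8]=[N+:5]([O-:9])C(C)(C)C`, which bears N5, C8 and O9, and partner B is `[CH:6]#[C:3]CC#N`, which bears C3 and C6.

Now I read the structures. In partner A, C8 is a methylene end, double-bonded to N5. N5 carries a positive formal charge and the tert-butyl group. O9 carries a negative formal charge. In partner B, C6 is the terminal alkyne carbon with its hydrogen, and C3 bears the cyanomethyl group. Two bonds form: C8-C6 and O9-C3. No bond breaks in the drawing. C8-N5 drops to a single bond. The triple bond C6-C3 ends up double. N5 and O9 stay joined, and the five atoms close a ring.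

That leaves open questions. How long are the new bonds at the saddle point? The optimised structure has lengths of 2.19 Å for C8-C6 and 2.09 Å for O9-C3 at the transition state. The finished ring has C8-C6 at 1.51 Å at the product end of the path and O9-C3 at 1.36 Å.

How far has each bond come? I need a measure. By bond order is meant the Wiberg bond order in the IAO basis, by charge the IAO charge, at B3LYP-D3(BJ)/def2-SVP. The bond order of C8-C6 at the transition state, 0.35, and that of O9-C3, 0.31, are about the same. The bonds inherited from the partners show a bond order of 1.42 for C8-N5 at the transition state, a bond order of 2.50 for C6-C3 and a bond order of 1.23 for N5-O9. Now I place the saddle point on the path. The two forming bonds have made 31% of their change in bond order on average. The transition state is early. Do the bonds change in one go, or is there a pause? Along the path the bonds change in one stage.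

Which partner gives electrons? Partner A has given up 0.06 e of charge at the transition state, and partner B has taken up 0.06 e of charge at the transition state. I check the orbitals next. The gap from the HOMO of partner B to the LUMO of partner A at B3LYP-D3(BJ)/def2-SVP, 7.5 eV, is larger than the gap from the HOMO of partner A to the LUMO of partner B at B3LYP-D3(BJ)/def2-SVP, 6.1 eV.

What does it cost to bend each partner into shape? Energies enter here. The setting, unless another is named: electronic energy, ωB97M-V/def2-TZVP//B3LYP-D3(BJ)/def2-SVP, the gas phase, with a barrier measured from the complex of the two partners. The electronic distortion energy of partner B at B3LYP-D3(BJ)/def2-SVP in the gas phase, 10.3 kcal/mol, is smaller than that of partner A, 12.3 kcal/mol. Against that cost stands an electronic interaction energy of -18.5 kcal/mol between the two distorted partners at the transition state at B3LYP-D3(BJ)/def2-SVP in the gas phase.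

How high is the climb from the complex? The calculation gives a barrier of 16.8 kcal/mol above the complex of the two partners, in electronic energy at ωB97M-V/def2-TZVP//B3LYP-D3(BJ)/def2-SVP in the gas phase.

Where does the step end? I finish at the ring, with a reaction energy of -46.1 kcal/mol between the minima at the two ends of the path, in electronic energy at ωB97M-V/def2-TZVP//B3LYP-D3(BJ)/def2-SVP in the gas phase.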